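Note to self on the furan plus aldehyde cycloaddition. What the forecaster could see: the two drawn molecules, the product, the list of bonds that change, the level and the medium. What it could not see: any energy, length or bond order from the calculation. The whole step is `CO[c:9]1[cH:1][cH:2]o[cH:7]1.FC(F)(F)[CH:4]=[O:5]>>CO[C:9]1=[CH:1][C@@H:2]2O[C@H:7]1[C@H:4](C(F)(F)F)[O:5]2`. For names, partner A is `CO[c:9]1[cH:1][cH:2]o[cH:7]1`, which bears C1, C2, C7 and C9, and partner B is `[O:5]=[CH:4]C(F)(F)F`, which bears C4 and O5. In the drawn structures the methoxy group stands on C9, and C9 is joined to C7 and to C1. The trifluoromethyl group stands on C4. Two bonds form, C7-C4 and C2-O5, and the reacting atoms make a ring of six at the endo transition state.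

The forecast, in short. The forecaster reasoned that the methoxy oxygen would push electron density onto the neighbouring C7. It thought that the trifluoromethyl group would make C4 a strong electrophile, while O5 should be the slower end to bond. The carbon-carbon contact was therefore expected to be the tighter of the two at the saddle point, and the carbon-oxygen contact was expected to be still long. The forecaster concluded that a transition state with its oxygen end so weakly engaged should look like the reactants and so should be early. For the barrier, the forecaster argued that the furan would be a reluctant diene, but that the substituents on both partners should narrow the frontier gap. It reasoned that bringing two molecules together should add an entropy cost on top of the electronic barrier.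

Now the calculation, geometry first. The optimised saddle point has C7-C4 measuring 1.83 Å at the transition state. The forecast of 2.05 Å for C7-C4 was 0.22 Å too long. The other new contact comes out as C2-O5 measuring 2.12 Å. On that distance, the forecast of 2.45 Å for C2-O5 was 0.33 Å too long.

How far have the bonds come? A convention before anything else: the bond orders are of Wiberg's kind, in the IAO basis and the charges are IAO charges, at B3LYP-D3(BJ)/def2-SVP. By that count C7-C4 has covered 65% of the way to its product bond order at the transition state, and C2-O5 has covered 33% of the way to its product bond order. Averaged, the two forming bonds have made 49% of their change in bond order on average. As to where the saddle point lies on the path: the blind forecast that the transition state would be early does not hold: this is a central transition state.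

Orbitals next, for my own reference: the gap from the HOMO of partner A to the LUMO of partner B at B3LYP-D3(BJ)/def2-SVP, 3.6 eV, is smaller than the gap from the HOMO of partner B to the LUMO of partner A at B3LYP-D3(BJ)/def2-SVP, 8.5 eV.

Energies last. The convention: what follows is free energy (harmonic, 1 atm) at PBE0-D3(BJ)/def2-TZVP on geometries from B3LYP-D3(BJ)/def2-SVP in the gas phase wherever nothing else is named, with each barrier counted from the separated molecules. The purely electronic number I want to remember is a 5.8 kcal/mol barrier in electronic energy above the separated molecules at B3LYP-D3(BJ)/def2-SVP in the gas phase. Splitting that up, the electronic distortion energy of partner A at B3LYP-D3(BJ)/def2-SVP in the gas phase, 26.6 kcal/mol, is larger than that of partner B, 21.2 kcal/mol. Against this stands an electronic interaction energy of -41.9 kcal/mol between the two distorted partners at the transition state at B3LYP-D3(BJ)/def2-SVP in the gas phase. The product side gives a reaction energy of 5.5 kcal/mol in free energy (harmonic, 1 atm) between the separate, relaxed molecules of the two sides at PBE0-D3(BJ)/def2-TZVP//B3LYP-D3(BJ)/def2-SVP in the gas phase. The climb itself is a 22.1 kcal/mol barrier in free energy (harmonic, 1 atm) above the separated molecules at PBE0-D3(BJ)/def2-TZVP//B3LYP-D3(BJ)/def2-SVP in the gas phase. The blind forecast of 24.0 kcal/mol for the barrier in free energy (harmonic, 1 atm) above the separated molecules at PBE0-D3(BJ)/def2-TZVP//B3LYP-D3(BJ)/def2-SVP in the gas phase was 1.9 kcal/mol too high, which counts as a hit.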